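In `C[C:5](C)=[S+:4][O-:2].COc1cccc([C:8]#[CH:7])c1>>COc1cccc([C:8]2=[CH:7][O:2][S:4][C:5]2(C)C)c1`, two methyl groups sit on C5, which is double-bonded to S4. S4 bears O2, with a formal positive charge on S4 and a formal negative charge on O2. In the other partner, C8 carries the methoxyphenyl ring and C7 carries one hydrogen.

The step drawn here, read from left to right, is a 1,3-dipolar cycloaddition of a sulfine (a thiocarbonyl oxide) to an alkyne.

What has to change? C5-C8 and O2-C7 form. C5-S4 drops to a single bond, and the triple bond C8-C7 becomes a double bond. The product contains a five-membered ring.

How hard should this addition be? From these structures the forecaster expected a sulfine to be a reluctant dipole, with an oxygen end that should pair awkwardly with an alkyne. The forecaster reasoned that the two methyl groups on C5 should oppose the aryl group on C8. It thought the linear alkyne would also have to bend. The forecaster concluded that these features should raise the barrier.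

What should the step release? The forecaster reasoned that turning the two pi bonds into two sigma bonds should release much energy. It expected the weak oxygen-sulfur bond and the five-membered ring to take some of that back. It thought the aryl group conjugated with the ring alkene would help a little. The forecaster concluded that the step should be clearly exothermic.

How high is the climb? Barriers are counted from the separated molecules; unless something else is named they are given in electronic energy, in the gas phase, at ωB97M-V/def2-TZVP//B3LYP-D3(BJ)/def2-SVP. The calculation finds a barrier in electronic energy above the separated molecules at ωB97M-V/def2-TZVP//B3LYP-D3(BJ)/def2-SVP in the gas phase that comes to 23.3 kcal/mol. The blind forecast of 24.0 kcal/mol for the barrier in electronic energy above the separated molecules at ωB97M-V/def2-TZVP//B3LYP-D3(BJ)/def2-SVP in the gas phase was 0.7 kcal/mol too high, which counts as a hit.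

What happens to that number as the kind of energy changes? Next comes a barrier in electronic energy with zero-point energy above the separated molecules at ωB97M-V/def2-TZVP//B3LYP-D3(BJ)/def2-SVP in the gas phase that comes to 24.2 kcal/mol. After that stands a barrier in enthalpy above the separated molecules at ωB97M-V/def2-TZVP//B3LYP-D3(BJ)/def2-SVP in the gas phase that comes to 23.7 kcal/mol.

The free energy of activation is the difference in Gibbs energy between the saddle point and the starting molecules, with thermal and entropic terms included.

The harmonic treatment yields a barrier in free energy (harmonic, 1 atm) above the separated molecules at ωB97M-V/def2-TZVP//B3LYP-D3(BJ)/def2-SVP in the gas phase that comes to 37.5 kcal/mol. Treating the low modes after Grimme yields a barrier in free energy (low modes after Grimme, 1 atm) above the separated molecules at ωB97M-V/def2-TZVP//B3LYP-D3(BJ)/def2-SVP in the gas phase that comes to 38.4 kcal/mol. Changing the standard state leads to a barrier in free energy (harmonic, 1 M) above the separated molecules at ωB97M-V/def2-TZVP//B3LYP-D3(BJ)/def2-SVP in the gas phase that comes to 35.6 kcal/mol. With the low modes after Grimme, the same change leads to a barrier in free energy (low modes after Grimme, 1 M) above the separated molecules at ωB97M-V/def2-TZVP//B3LYP-D3(BJ)/def2-SVP in the gas phase that comes to 36.6 kcal/mol.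

What do other levels make of the same geometries? The barrier in electronic energy above the separated molecules in the gas phase, always with the saddle point and the minima on both sides as optimised at B3LYP-D3(BJ)/def2-SVP, comes to 12.2 kcal/mol at B3LYP-D3(BJ)/def2-SVP, 17.4 kcal/mol at M06-2X/6-311+G(d,p), 23.6 kcal/mol at M06-2X/def2-TZVP, 25.9 kcal/mol at ωB97X-D/def2-TZVP and 23.3 kcal/mol at ωB97M-V/def2-TZVP. Set against B3LYP-D3(BJ)/def2-SVP, M06-2X/6-311+G(d,p)//B3LYP-D3(BJ)/def2-SVP raises the barrier, counted from the separated molecules, by 5.2 kcal/mol, both in electronic energy in the gas phase. Set against B3LYP-D3(BJ)/def2-SVP, M06-2X/def2-TZVP//B3LYP-D3(BJ)/def2-SVP raises the barrier, counted from the separated molecules, by 11.4 kcal/mol, both in electronic energy in the gas phase. Set against B3LYP-D3(BJ)/def2-SVP, ωB97X-D/def2-TZVP//B3LYP-D3(BJ)/def2-SVP raises the barrier, counted from the separated molecules, by 13.7 kcal/mol, both in electronic energy in the gas phase.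

What does a solvent continuum do? Going from the gas phase to a conductor-like polarizable continuum model of acetonitrile at B3LYP-D3(BJ)/def2-SVP, in electronic energy, raises the barrier, counted from the separated molecules, by 4.1 kcal/mol. Going from the gas phase to the SMD (solvation model based on density) continuum model of acetonitrile at B3LYP-D3(BJ)/def2-SVP, in electronic energy, raises the barrier, counted from the separated molecules, by 3.8 kcal/mol. Going from the gas phase to a conductor-like polarizable continuum model of toluene at B3LYP-D3(BJ)/def2-SVP, in electronic energy, raises the barrier, counted from the separated molecules, by 2.2 kcal/mol. Going from the gas phase to the SMD (solvation model based on density) continuum model of toluene at B3LYP-D3(BJ)/def2-SVP, in electronic energy, raises the barrier, counted from the separated molecules, by 2.5 kcal/mol.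

Where does the step lead? The path ends with a -38.4 kcal/mol reaction energy in electronic energy between the minima at the two ends of the path at ωB97M-V/def2-TZVP//B3LYP-D3(BJ)/def2-SVP in the gas phase. The same two minima carry a -46.8 kcal/mol reaction energy in electronic energy between the minima at the two ends of the path at B3LYP-D3(BJ)/def2-SVP in the gas phase. The relaxed molecules show a -45.0 kcal/mol reaction energy in electronic energy between the separate, relaxed molecules of the two sides at ωB97M-V/def2-TZVP//B3LYP-D3(BJ)/def2-SVP in the gas phase. The blind forecast of -35.0 kcal/mol for the reaction energy in electronic energy between the separate, relaxed molecules of the two sides at ωB97M-V/def2-TZVP//B3LYP-D3(BJ)/def2-SVP in the gas phase was 10.0 kcal/mol too high.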